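`C1C[N+:8]([O-:4])=[CH:7]C1.FC(F)[C:9]#[CH:3]>>FC(F)[C:9]1=[CH:3][O:4][N:8]2CCC[C@@H:7]21`

`C1C[N+:8]([O-:4])=[CH:7]C1.N#CC[C:9]#[CH:3]>>N#CC[C:9]1=[CH:3][O:4][N:8]2CCC[C@@H:7]21`

Read from left to right, both reactions drawn here are of one class: each is a 1,3-dipolar cycloaddition of a nitrone to an alkyne.

The single change between the two structures is the group on C9 of the alkyne: the difluoromethyl member carries a difluoromethyl group there, and the cyanomethyl member carries a cyanomethyl group, a methylene bearing a cyano group. The nitrone is the same molecule in both reactions. It is a ring of five atoms: three methylene carbons, C7 with its one hydrogen, and N8, a positively charged nitrogen that is double-bonded to C7 and carries the negatively charged oxygen O4. The alkyne has its triple bond between C9 and C3, and C3 is the terminal carbon, with one hydrogen. In both members two bonds form, C7-C9 and O4-C3. No bond breaks in the drawing. C7-N8 drops to a single bond, and C9-C3 is a double bond in the product. The changed group stands directly on C9, an atom that takes on one of the new bonds. Each product has two rings of five atoms sharing C7-N8: the old ring and a new one made of C9, C3, O4, N8 and C7. Neither N8 nor O4 carries a formal charge there, and C7 is drawn as a stereocentre.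

The zero of both barriers is the separated molecules; the barriers are told in electronic energy, in the gas phase; gaps of 1.0 kcal/mol or less are left uncalled; one set of geometries, from B3LYP-D3(BJ)/def2-SVP, serves both levels.

At M06-2X/def2-TZVP one finds a barrier of 7.6 kcal/mol for the difluoromethyl member and of 12.2 kcal/mol for the cyanomethyl member; the gap is 4.6 kcal/mol, and the lower barrier is the difluoromethyl member's.

The difluoromethyl member comes to a barrier of 6.6 kcal/mol at ωB97M-V/def2-TZVP, the cyanomethyl member to one of 11.0 kcal/mol, a gap of 4.4 kcal/mol with the difluoromethyl member as the lower.

The change from M06-2X/def2-TZVP to ωB97M-V/def2-TZVP moves the difluoromethyl member's barrier by -1.0 kcal/mol and the cyanomethyl member's by -1.2 kcal/mol: the gap (the cyanomethyl member's barrier less the difluoromethyl member's) goes from +4.6 kcal/mol to +4.4 kcal/mol and so moves by 0.2 kcal/mol.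

Over 292 counted pairs, made of 296 reactions of this class, barriers move by 1.2 kcal/mol in the median, gaps by 0.2 kcal/mol, each taken without its sign; in eight of ten pairs the gap moves by 0.3 kcal/mol at most; the order that is called at M06-2X/def2-TZVP, in 196 pairs, stands at ωB97M-V/def2-TZVP in 182, is turned round in none and is too close to call in 14; this pair is among those counted.

Where a further pair of the class comes in, the estimate of the gap at ωB97M-V/def2-TZVP is the gap at M06-2X/def2-TZVP, to within 0.3 kcal/mol in eight cases of ten; a single barrier is another matter: its median move, 1.2 kcal/mol, is at least twice the gap's, 0.2 kcal/mol; none of these numbers says how accurate either level is.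

Worked on this pair: a move of 0.2 kcal/mol, within the 0.3 kcal/mol that eight of ten keep; the difluoromethyl member has the lower barrier at M06-2X/def2-TZVP and at ωB97M-V/def2-TZVP alike: the order holds.

How often such an estimate holds was counted on some computed cases of the class; for further cases it may hold less often.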